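`CS[C:4](=[S:9])[O:6][C@@H:8](C)[CH2:2]C#N>>CS[C:4]([SH:9])=[O:6].C/[CH:8]=[CH:2]/C#N`

`CO[CH2:2][C@H:8](C)[O:6][C:4](SC)=[S:9]>>CO/[CH:2]=[CH:8]/C.CS[C:4](=[O:6])[SH:9]`

One class holds both reactions shown: taken from left to right as drawn, either one is a Chugaev elimination.

A single change separates the two reactions: C8 bears a cyanomethyl group in the cyanomethyl member and a methoxymethyl group in the methoxymethyl member. The left-hand side of each reaction is one molecule, in which O6 links C8 to C4, C4 holds S9 and a methylthio group, and C8 also bears a methyl group. The right-hand side of each reaction is two molecules. One of them, identical in both members, is built on C4, which holds O6, the methylthio group and S9 with H2 attached. The other contains C2 and C8, with the methyl group on C8. In both members, H2-S9 forms, H2-C2 breaks and C8-O6 breaks. C2-C8 rises to a double bond, O6-C4 rises to a double bond, and C4-S9 drops to a single bond. C2 is the methylene carbon of the group on C8, and on the left-hand side it holds H2. The part that differs is a cyano group in the cyanomethyl member and a methoxy group in the methoxymethyl member. On both sides of each reaction, that part stands directly on C2, an atom whose bonds change, and one atom removed from C8.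

Right-hand side less left-hand side, taken between the separate, relaxed molecules of the two sides: that is either member's reaction energy; which member has the lower, that is the more negative, reaction energy is said only for differences above 1.0 kcal/mol; in the solvent model no structure is relaxed again: reactants and products stand as optimised in the gas phase; the reaction energies compared are electronic ones, from the single level B3LYP-D3(BJ)/def2-SVP.

The reaction energies in the gas phase are 13.4 kcal/mol (the cyanomethyl member) and 11.0 kcal/mol (the methoxymethyl member), so that the methoxymethyl member lies 2.4 kcal/mol lower.

The cyanomethyl member's reaction energy in a conductor-like polarizable continuum model of acetonitrile amounts to 11.7 kcal/mol, the methoxymethyl member's to 10.2 kcal/mol: the methoxymethyl member is lower in reaction energy by 1.5 kcal/mol.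

The methoxymethyl member's reaction energy less the cyanomethyl member's equals the energy of an exchange on paper, in which the methoxymethyl member's reaction runs forwards and the cyanomethyl member's backwards.

The step from the gas phase to the conductor-like model of acetonitrile changes the reaction energy of the cyanomethyl member by -1.7 kcal/mol and that of the methoxymethyl member by -0.8 kcal/mol; the difference reads -2.4 kcal/mol in the gas phase and -1.5 kcal/mol in the conductor-like model of acetonitrile and so changes by 0.9 kcal/mol.

In this class, where 124 pairs of 141 reactions are counted, the median sizes are 1.2 kcal/mol for the shift of a reaction energy and 0.6 kcal/mol for the change of a difference; in eight pairs out of ten the change stays at 1.2 kcal/mol or less; a lower member is named in the gas phase in 96 pairs; in the conductor-like model of acetonitrile that member stays lower in 84, gives way in none, and the call is too close in 12; this pair was itself counted for the class.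

If a pair is a new one of this class, take the difference in the conductor-like model of acetonitrile to be its value in the gas phase: within 1.2 kcal/mol of that value eight times out of ten; of the 96 ranked pairs the ranking survives in 84; one reaction energy alone shifts by 1.2 kcal/mol in the median, at least double the 0.6 kcal/mol of a difference; agreement between the two settings is counted; the accuracy of the continuum model is a separate matter.

This pair's own difference changes by 0.9 kcal/mol between the two settings, within the rule's 1.2 kcal/mol; and the methoxymethyl member keeps the lower reaction energy from the gas phase to the conductor-like model of acetonitrile.

How often such an estimate holds was counted on some computed cases of the class; for further cases it may hold less often.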